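`[CuH:3]<-1<-2(<-[P](CCC[P]2(C)C)(C)C)<-[CH:4](=[CH2:1]1)CN(c1c(Br)cccc1Br)C1NCCN=1`

My organic partner is a terminal alkene, and its C4-C1 unit sits side-on on Cu3. C1 carries only hydrogens. C4 carries one hydrogen and a side chain, and that chain ends at an amine nitrogen bearing a dibromophenyl group and a ring with two nitrogens in it. Here is the step: `[CuH:3]<-1<-2(<-[P](CCC[P]2(C)C)(C)C)<-[CH:4](=[CH2:1]1)CN(c1c(Br)cccc1Br)C1NCCN=1>>[Cu:3]<-1(<-[P](C)(CCC[P]1(C)C)C)[CH2:1][CH2:4]CN(C1NCCN=1)c1c(cccc1Br)Br`. What else does the copper carry? In the starting complex Cu3 carries bis(dimethylphosphino)propane. H3 sits on the same copper as a hydride. Which atoms move? In the drawing C4-H3 forms, and Cu3-H3 and Cu3-C4 break. In the end drawing C1 is a methylene group bonded to Cu3, and C4 holds the former H3, C1 and the side chain. What do I call this? The step is an insertion of an alkene into a copper-hydrogen bond that leaves copper on the end carbon. Who settled the way the alkene adds? The direction of addition was set by the drawing and not found by the calculation, and the direction with Cu3 on C4 is not covered here. Where do my geometries and energies stand? Behind both energies and geometries stands a neural network potential named OrbMol v2; the potential was trained to reproduce ωB97M-V/def2-TZVPD, and a small network, taught at that level on copper hydride insertions that leave copper on the inner carbon and on like steps at other metals, but on none that leave copper on the end carbon, corrected both geometries and energies. The drawing keeps the amine, the bromines and both rings as they are. Did any other group get a turn? No other reactive group of the molecule was tried. Which spin state do I work in? All three points were computed as singlets. Now I walk the shape. What happens to the copper hydride? In the first minimum Cu3-H3 is 1.59 Å, at the transition state 1.61 Å. Does copper keep its hold on C4? Cu3-C4 goes from 2.16 Å in the first minimum to 2.11 Å at the transition state. What becomes of the alkene? In the first minimum C4-C1 is 1.36 Å, at the transition state 1.42 Å. What does the new contact look like at the top? C4-H3 stands at 1.69 Å in the transition state. What can I say about the lengths after the top? Bond lengths at the end are left out, as too few were checked. Now I turn to the energies. The scale is gas-phase electronic energy, from the starting minimum. What does the climb cost? The step has a 6.2 kcal/mol barrier. A single initial conformer lies behind the barrier. Where does the step land? The second minimum sits 18.8 kcal/mol below the first. The same profile gives a barrier that comes to 25.0 kcal/mol for the way back. What have I left out of these energies? Zero-point energy is missing from the electronic energies, while a hydrogen moves in this step.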